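At the reactant end of the path, before any bond has started to change, the molecule is an open carbon chain with a positive charge on its oxygen, and the step as drawn runs `COC[C:2]([C:5](=[OH+])[CH:6]=[CH2:4])=[CH2:8]>>COC[C:2]1=[C:5](O)[CH+:6][CH2:4][CH2:8]1`. As drawn, from left to right, this step is a Nazarov cyclisation.

Draw the left side out and start in the middle, at C5. This carbon is double-bonded to an oxygen that carries one hydrogen and the formal positive charge. C5 has two carbon neighbours, C6 and C2, and each of them opens into an alkene arm. On one side, C6 carries one hydrogen and is double-bonded to C4, a bare methylene end. On the other side, C2 is double-bonded to C8, also a bare methylene end. So the chain reads C4, C6, C5, C2, C8, five carbons with the oxygen on the one in the middle.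

The two arms are not the same. C2 carries the methoxymethyl group, attached through its methylene, with the ether oxygen one atom out from C2 and a methyl beyond that. C6 has only its hydrogen. C4 and C8 carry nothing but hydrogens, two on each.

Both sides of the arrow hold the same atoms and the same single positive charge, so nothing enters or leaves. The two methylene ends are the atoms that have to meet. C4-C8 forms, the one new bond of the step, and it joins the outer ends of the two arms, so a ring closes through C2, C5, C6, C4 and C8, five carbons in all. C4-C6 drops to a single bond. C2-C8 drops to a single bond as well. No bond breaks outright.

Now read the right side. C4 and C8 are ring methylenes, bonded to each other. C6 still has its one hydrogen and is now drawn with the formal positive charge, which is no longer on the oxygen. That oxygen is a neutral hydroxyl group on C5. C5 is drawn with a ring double bond to C2, and C2 still holds the methoxymethyl group. The hydroxyl carbon therefore stands between the charged carbon and the carbon with the ether side chain.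

Counted from the minimum at the reactant end of the path, the energies are electronic, at B3LYP-D3(BJ)/def2-SVP in the gas phase; how far a bond has come is measured by the share made of its change in Wiberg bond order from end to end of the path. The barrier comes to 14.3 kcal/mol, the reaction energy to -14.3 kcal/mol. The saddle point has C4-C8 at 2.17 Å (bond order 0.41). 38%: so far the forming bond has come at the saddle point; over 34 steps of the class, computed alike, the median is 45%, and the middle eight tenths run from 36% to 51%: this step lies inside that span. Cut in two at their median reaction energy, -2.8 kcal/mol, these steps part so: the half with the lower reaction energies has its saddle points at a median of 38%, the other half at 48%: in this class the bonds have come less far at the saddle points of the steps with the lower reaction energies; this step is of the half with the lower reaction energies. Its class beside two others computed alike, in the order of their median reaction energies; each gives that median and the median of how far the bonds have come at the saddle points: a 1,3-dipolar cycloaddition of a diazo compound to an alkyne, 233 steps: -44.0 kcal/mol, 27%; a ring closure of an alpha-diazoimine to a 1,2,3-triazole, 54 steps: -22.4 kcal/mol, 20%; this step's class, 34 steps: -2.8 kcal/mol, 45%.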